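`C/[CH:9]=[N:2]\O.C[N:4](O)[CH3:5]`

Read from the drawing, the reacting centres of the oxime are a carbon and a nitrogen joined by a double bond: C9 carries a methyl group and one hydrogen, and N2 carries a hydroxyl group. In the hydroxylamine, N4 carries three groups: a hydroxyl group, a methyl group and the methyl group whose carbon is C5. Each molecule brings a nitrogen with a hydroxyl group on it, and neither nitrogen carries a hydrogen. The reaction as drawn is `C/[CH:9]=[N:2]\O.C[N:4](O)[CH3:5]>>C[CH:9]([N:2](O)[CH3:5])[N:4](C)O`. This step is classed by the bonds that change in it: two carbon-nitrogen bonds form, a carbon-nitrogen bond breaks and a carbon-nitrogen double bond becomes a single bond; the other members are steps that start from two molecules, taken from a public data set and computed anew, that share this pattern. Of a structure only the changing bonds, and which of them have an atom in common, decide on membership; 10 non-hydrogen atoms is the largest member's size.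

Two molecules enter and one leaves. The methyl carbon C5 changes nitrogen: the C5-N4 bond breaks and the new C5-N2 bond forms. N4, now without that methyl group, takes up the new N4-C9 bond, and C9-N2 drops to a single bond. All of these changes fall on four atoms, C9, N2, C5 and N4, and at the saddle point they form a ring of four atoms. In the product, C9 bears two nitrogens, N2 and N4, beside its methyl group and its hydrogen; N2 bears C9, C5 and its hydroxyl group; N4 bears C9, its remaining methyl group and its hydroxyl group.

Measured from the separated molecules, the two barriers share one level, B3LYP-D3(BJ)/def2-SVP, which also gave geometries and harmonic frequencies; each gas counts as ideal, 1 atm, 298.15 K; in this class two molecules meet at the saddle point. From electronic to Gibbs free energy a barrier adds three changes: zero-point energy, thermal enthalpy, and entropy times minus the temperature. The electronic barrier of this step, 65.0 kcal/mol, becomes 78.9 kcal/mol in free energy: the correction amounts to +13.9 kcal/mol. Taken alone the entropy term amounts to +14.4 kcal/mol; joining two freely moving molecules into one unit at the saddle point trades translation and rotation for vibration. Four in five of 102 counted steps of the class show a correction from +12.0 kcal/mol to +15.1 kcal/mol, median +13.9 kcal/mol; this step's correction lies inside that range. On a further step of the class add 13.9 kcal/mol to the electronic barrier and keep a margin of 1.9 kcal/mol: that held in at least four of five counted steps. Here: 65.0 kcal/mol plus 13.9 kcal/mol makes 78.9 kcal/mol, against 78.9 kcal/mol computed: 0.0 kcal/mol apart, inside the margin. This step's electronic barrier is better taken from ωB97M-V/def2-TZVP, which on the same geometries gives 72.6 kcal/mol.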